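You have one bond to make and one to break in `C=[N:2][CH:3](O)[N:8]=[C:6]=O>>C=[N:2][C:6](=O)/[N:8]=[CH:3]/O`: N2-C6 forms and C3-N2 breaks. This step is classed by the bonds that change in it: a carbon-nitrogen bond forms, a carbon-nitrogen bond breaks, a carbon-nitrogen single bond becomes a double bond and a carbon-nitrogen double bond becomes a single bond; the other members are steps that start from one molecule, taken from a public data set and computed anew, that share this pattern. The class takes in which changing bonds share an atom and leaves out all else in a structure; in size the members go up to 10 non-hydrogen atoms. What are you looking at in the reactant? It is an open chain. At one end a methylene carbon stands double-bonded to N2, and N2 is joined by a single bond to C3. What does C3 carry? It bears a hydroxyl group and one hydrogen, and its remaining single bond goes to N8. N8 is double-bonded to C6, and C6 carries a doubly bonded oxygen, which gives C6 two neighbours, N8 and that oxygen. Where does N2 go? Across to C6, the carbon at the far end of the chain. N8-C6 drops to a single bond, and C3-N8 rises to a double bond. At the saddle point the reacting atoms N2, C3, N8 and C6 form a ring of four atoms. And what is new in the product? C6 now stands between N2 and N8 as a carbonyl carbon, and C3, with its hydroxyl group and hydrogen, is double-bonded to N8. On geometries from B3LYP-D3(BJ)/def2-SVP throughout: electronic energies in the gas phase, with barriers from the minimum at the reactant end of the path. 31.6 kcal/mol at M06-2X/def2-TZVP, 29.9 kcal/mol at ωB97M-V/def2-TZVP: this step's barrier moves by -1.7 kcal/mol between the two. Of its class 116 steps are computed alike: for them that move has a median of -1.6 kcal/mol, and eight of ten lie between -2.4 kcal/mol and -0.6 kcal/mol: this step lies inside that span. For a next step of this class computed alike, add the class's median to its barrier at M06-2X/def2-TZVP and allow 1.0 kcal/mol either way for the barrier at ωB97M-V/def2-TZVP: eight of ten or more of the counted steps lay inside. Taken as it is, this step's barrier at M06-2X/def2-TZVP misses the one at ωB97M-V/def2-TZVP by 1.7 kcal/mol; once the median is added the distance is 0.1 kcal/mol (the sum: 30.0 kcal/mol): within the allowance. The 116 steps counted include this step.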